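`CC[c:3]1o[cH:8][cH:6][cH:9]1.COC(=O)OC[CH:2]=[O:4]`

Let us start with the one thing we change: the group on C3 is an ethyl group in one member and a methoxy group in the other, and every other atom stays as it is. We draw the ethyl member's reaction on the board, `CC[c:3]1o[cH:8][cH:6][cH:9]1.COC(=O)OC[CH:2]=[O:4]>>CC[C@:3]12O[C@H:8]([CH:6]=[CH:9]1)[O:4][C@H:2]2COC(=O)OC`, and write next to it the partner of the methoxy member, `CO[c:3]1o[cH:8][cH:6][cH:9]1`.

Now we read the drawing. C3 and C8 are the two ring carbons joined to the ring oxygen, C2 is the aldehyde carbon, and O4 is its oxygen. C3-C2 forms and C8-O4 forms. C2-O4 drops to a single bond, C9-C6 rises to a double bond, and C3-C9 and C6-C8 drop to single bonds. The group we changed stands right on C3, an atom that gains a bond, and C8, the other ring atom that gains a bond, carries a hydrogen in both members.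

That leaves us with open questions. What does this swap do to the barrier? What happens to the two new bonds at each transition state? And where does each member end up?

For the energies we fix the ground rules: here the level is ωB97M-V/def2-TZVP//B3LYP-D3(BJ)/def2-SVP in the gas phase, energies are told in electronic energy and a barrier is measured from the separated molecules, save where something else is named. The members are compared by their exo transition states, and the endo ones are left out. Taking the barrier, going from the methoxy member to the ethyl member lowers the barrier in electronic energy above the separated molecules at ωB97M-V/def2-TZVP//B3LYP-D3(BJ)/def2-SVP in the gas phase by 1.1 kcal/mol, from 24.2 kcal/mol to 23.1 kcal/mol.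

Now we turn to the saddle points, one member beside the other. The group stands on C3. The bond to ask about next is C3-C2, and then C8-O4. To talk about bonds we need a yardstick, and the bond orders are of Wiberg's kind, in the IAO basis, at B3LYP-D3(BJ)/def2-SVP. How far has C3-C2 come in the ethyl member and in the methoxy member, and how far has C8-O4 come in each? The two members are about the same in the mean share of their change in bond order that the two forming bonds have made, the share of its change in bond order that C3-C2 has made and the share of its change in bond order that C8-O4 has made, all at the transition state. As for the place of the saddle point along the path, the transition state is central in both members.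

We stay at the saddle point. How evenly do C3-C2 and C8-O4 change in each member? The synchronicity at the transition state of the ethyl member, 0.81, is smaller than that at the transition state of the methoxy member, 0.87.

Then we walk along the path to its end. The ethyl member arrives at `CC[C@:3]12[CH:9]=[CH:6][C@H:8]([O:4][C@H:2]1COC(=O)OC)O2` and the methoxy member at `COC(=O)OC[C@@H:2]1[O:4][C@H:8]2[CH:6]=[CH:9][C@:3]1(OC)O2`, each with C3-C2 and C8-O4 in place. What energy separates each product from its starting molecules? The reaction energy in electronic energy between the separate, relaxed molecules of the two sides at ωB97M-V/def2-TZVP//B3LYP-D3(BJ)/def2-SVP in the gas phase for the methoxy member, -3.2 kcal/mol, is lower than that for the ethyl member, -1.5 kcal/mol.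

One look back at the barrier remains: the barrier in electronic energy above the separated molecules at B3LYP-D3(BJ)/def2-SVP in the gas phase for the methoxy member, 21.7 kcal/mol, and that for the ethyl member, 21.2 kcal/mol, are about the same.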